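Which groups sit on the reacting atoms? The step as drawn lays them out: `Cl[C:9]#[N+:3][N-:5]c1ccccc1.COC[C:8]#[N:2]>>COC[c:8]1[n:5](-c2ccccc2)[n:3][c:9](Cl)[n:2]1`.

As drawn, from left to right, this step is a 1,3-dipolar cycloaddition of a nitrile imine to a cyano group.

What is the molecule `Cl[C:9]#[N+:3][N-:5]c1ccccc1`? It is a chain of three atoms, C9, N3 and N5, neutral overall, with a formal positive charge on N3 and a formal negative charge on N5. A chlorine atom sits on C9 at one end of the chain, and a phenyl group sits on N5 at the other. C9 and N3 are joined by a triple bond.

What is its partner, `COC[C:8]#[N:2]`? It is a small open-chain molecule with one cyano group, made up of C8 and N2 joined by a triple bond. Next to C8 stands a methylene group, which carries a methoxy group. N2 is an end atom with no substituent.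

What stands on the product side? One molecule, `COCc1nc(Cl)nn1-c1ccccc1`: a five-membered ring of two carbons and three nitrogens, with no formal charge as drawn.

Which bonds are new? Two bonds form. C9-N2 joins the chlorine-bearing end of the chain to the nitrogen of the cyano group, and N5-C8 joins the phenyl-bearing end to the carbon of the cyano group.

Which bonds are gone? None of the drawn connections breaks. The triple bonds C9-N3 and N2-C8 of the reactant side are ring bonds on the product side.

Both reaction energies are taken between the separate, relaxed molecules of the two sides, the reactant side's energy being taken off the product side's; the level is B3LYP-D3(BJ)/def2-SVP in the gas phase, for geometries and harmonic frequencies too; in this class two molecules become one; 298.15 K, every species an ideal gas at 1 atm.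

The electronic reaction energy of this step, -87.4 kcal/mol, becomes -67.8 kcal/mol in free energy: the correction amounts to +19.6 kcal/mol.

Two molecules end as one, so free motion has turned into vibration: the entropy term alone comes to +15.7 kcal/mol; zero-point energy and thermal enthalpy make up the other +3.9 kcal/mol of the correction.

Over 22,021 computed steps of every class in which two molecules become one (up to 28 non-hydrogen atoms), the median correction is +18.1 kcal/mol, four in five from +16.1 kcal/mol to +19.7 kcal/mol; for a similar step of a class not counted here: add 18.1 kcal/mol to its electronic reaction energy; margin 2.0 kcal/mol. That count is mostly of cycloadditions, though, and a whole class of any kind can lie outside its margin, often at about 15 kcal/mol.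

Within the class, over 63 counted steps, the correction has its median at +19.5 kcal/mol; +18.5 kcal/mol to +20.3 kcal/mol holds four of five; this step lies inside that range.

For a further step of the class: add 19.5 kcal/mol to its electronic reaction energy to obtain the one in free energy; margin 1.0 kcal/mol (how far that range reaches from its median); what the margin covers is the correction's spread, not the error of a reaction energy.

Worked on this step, the rule by the count of molecules gives -69.3 kcal/mol; computed: -67.8 kcal/mol; 1.5 kcal/mol apart, inside the count's margin of 2.0 kcal/mol.

Worked with the class's median, -87.4 kcal/mol plus 19.5 kcal/mol comes to -67.9 kcal/mol, 0.1 kcal/mol from the computed -67.8 kcal/mol, inside the class's margin of 1.0 kcal/mol; of the two the class's rule lands nearer.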